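Groups at the reacting atoms, as drawn: in `CC(C)[N+:6](=[CH2:3])[CH-:9]C.O[CH2:4]O>>CC(C)[N:6]([CH3:3])[CH:9](C)[CH:4](O)O` an isopropyl group sits on N6, a methyl group on C9, and two hydroxyl groups on C4. The steps classed with this one are steps that start from two molecules, taken from a public data set and computed anew; they share one pattern of bonds with it: a carbon-carbon bond forms, a carbon-hydrogen bond forms, a carbon-hydrogen bond breaks and a carbon-nitrogen double bond becomes a single bond. In the steps of one class the same bonds change and the same ones share an atom; the members have at most 10 non-hydrogen atoms.

The nitrogen partner is an azomethine ylide. N6 carries a formal plus charge and a double bond to the methylene carbon C3, and its third neighbour, C9, carries a formal minus charge and one hydrogen. The other partner is methanediol, a single carbon, C4, with two hydrogens besides its two hydroxyl groups; H4 is one of those two hydrogens. C3 and C9 are both attached to N6, and each of them takes on a new partner from methanediol: C9 takes the carbon and C3 takes the hydrogen. C4-C9 forms, and this is the bond that joins the two molecules. C4-H4 breaks and C3-H4 forms, so H4 passes from C4 to C3 in the same step. C3-N6 drops to a single bond. In the product, an uncharged tertiary amine, C3 is a methyl group on N6, C9 bears C4 as a new substituent next to its methyl group and hydrogen, and C4 bears one hydrogen beside the two hydroxyl groups.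

Counted from the separated molecules: electronic energies, gas phase, geometries from B3LYP-D3(BJ)/def2-SVP throughout. This step's barrier reads 27.1 kcal/mol at B3LYP-D3(BJ)/def2-SVP and 33.7 kcal/mol at ωB97M-V/def2-TZVP, a move by +6.6 kcal/mol. Of its class 78 steps are computed alike: for them that move has a median of +3.1 kcal/mol, and eight of ten lie between +1.0 kcal/mol and +6.3 kcal/mol: this step lies over the upper end of that span. Here the allowance outweighs the class's median move, +3.1 kcal/mol; the barrier at ωB97M-V/def2-TZVP of a next step computed alike is estimated by its barrier at B3LYP-D3(BJ)/def2-SVP with the class's median added, give or take 3.2 kcal/mol: eight of ten or more of the counted steps lay inside. This step's own two misses: 6.6 kcal/mol with nothing added, 3.5 kcal/mol with the median added (30.2 kcal/mol against 33.7 kcal/mol); the second is outside the allowance. This step belongs to the 78 steps counted.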